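In `OC[C@@H]1[C@@]([C:1]#[CH:5])([C@H]([C@@H](n2c3c(c(ncn3)N)c(cc2)=O)O1)O)O.O(c1ccc([N:7]=[N+:9]=[N-:2])cc1)C>>[C@]1([c:1]2[n:2][n:9][n:7](-c3ccc(OC)cc3)[cH:5]2)([C@@H](CO)O[C@H](n2c3ncnc(N)c3c(cc2)=O)[C@@H]1O)O`, which new bond is the shorter at the transition state, C5-N7 or C1-N2?

In kind, the step is a cycloaddition of an azide to a terminal alkyne that gives the 1,4-triazole.

Begin with the drawing. On the substrate, C5 and C1 are the two alkyne carbons. C5 carries a hydrogen, and C1 carries a ring carbon that also bears a hydroxyl group. That ring has five members, one of them oxygen. Elsewhere on it stand a hydroxymethyl group, a second hydroxyl group and a fused bicyclic heterocycle with an amino group and a carbonyl group. In the anisyl azide, N7 carries the aromatic ring, N9 is the central nitrogen and N2 the terminal one. Two bonds form, C5-N7 and C1-N2. The hydrogen-bearing carbon therefore meets the substituted nitrogen, and the substituted carbon meets the terminal nitrogen. Does that pairing give the two contacts different lengths at the saddle point? The origin of energies and coordinates is the neural network potential OrbMol v2. The potential aims to copy ωB97M-V/def2-TZVPD. Geometries and energies both carry a correction from a small network trained on related steps at the potential's target DFT level.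

C5-N7 in the transition structure, 2.09 Å, is shorter than C1-N2, 2.23 Å. For scale, the optimised structures place C5-N7 at 1.35 Å in the path's last minimum and C1-N2 at 1.36 Å in the path's last minimum.

A length alone leaves a further question open. For that question, GFN2-xTB supplied both the charges and the Wiberg bond orders. How much bond stands in each contact? The saddle point shows a bond order of 0.26 for C5-N7 in the transition state and a bond order of 0.24 for C1-N2. And what of the multiple bonds drawn in the reactants? Here the computed values are a bond order of 2.59 for C5-C1 in the transition state and a bond order of 2.08 for N9-N2.

One thing remains to be known: how high is the barrier? Energies are gas-phase electronic energy, measured from the separated molecules. For this step the answer is a 21.1 kcal/mol barrier. And where does the step end? The two sides are separated by a -77.4 kcal/mol reaction energy, between the isolated, relaxed molecules of the two sides. The barrier is that of a single starting conformer. A hydrogen bond that is not drawn joins a hydroxyl hydrogen to N2 at the transition state and at the end.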